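`CC(=O)[CH:6]=[N+:7]=[N-:8].CS(=O)(=O)[C:5](C)=[CH2:2]`

Student: When someone quotes the barrier of this cycloaddition, which number do they mean?

Tutor: Start with the bonds. C6-C5 forms and N8-C2 forms, and these are the two new bonds of the step. In the drawn structures C5-C2 drops to a single bond, and C6-N7 drops to a single bond as well. The partners are the diazo compound `CC(=O)[CH:6]=[N+:7]=[N-:8]` and the alkene `CS(=O)(=O)[C:5](C)=[CH2:2]`, and they end as `CC(=O)[C@H:6]1[N:7]=[N:8][CH2:2][C@@:5]1(C)S(C)(=O)=O`, in which a ring of five atoms has closed. At the saddle point the reacting atoms also make a ring of five, with the acetyl carbonyl group turned s-trans to the C6-N7 bond.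

There is one saddle point. How high does it lie, and in which kind of energy? How does the number move as one kind of energy is exchanged for the next?

A convention has to come before any number: unless something else is named, an energy here is an electronic energy at ωB97M-V/def2-TZVP on geometries from B3LYP-D3(BJ)/def2-SVP in the gas phase, and a barrier is counted from the separated molecules.

On that footing the calculation finds a barrier of 18.2 kcal/mol in electronic energy above the separated molecules at ωB97M-V/def2-TZVP//B3LYP-D3(BJ)/def2-SVP in the gas phase. This is the bare climb on the potential surface.

The next kind takes in zero-point energy. Zero-point energy is the vibrational energy that a molecule keeps even in its lowest quantum state. With this term, going from electronic energy to electronic energy with zero-point energy at B3LYP-D3(BJ)/def2-SVP in the gas phase raises the barrier, counted from the separated molecules, by 1.4 kcal/mol, and the saddle point then stands at a barrier of 19.6 kcal/mol in electronic energy with zero-point energy above the separated molecules at ωB97M-V/def2-TZVP//B3LYP-D3(BJ)/def2-SVP in the gas phase.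

Now the thermal terms that lead to enthalpy: going from electronic energy to enthalpy at B3LYP-D3(BJ)/def2-SVP in the gas phase moves the barrier, counted from the separated molecules, by 0.7 kcal/mol, which counts as about the same.

Free energy is the following stop. Here going from electronic energy to free energy (harmonic, 1 atm) at B3LYP-D3(BJ)/def2-SVP in the gas phase raises the barrier, counted from the separated molecules, by 15.2 kcal/mol. For the same saddle point the computed result is a barrier of 33.4 kcal/mol in free energy (harmonic, 1 atm) above the separated molecules at ωB97M-V/def2-TZVP//B3LYP-D3(BJ)/def2-SVP in the gas phase.

What happens when the low modes are treated after Grimme? The answer is a barrier of 33.8 kcal/mol in free energy (low modes after Grimme, 1 atm) above the separated molecules at ωB97M-V/def2-TZVP//B3LYP-D3(BJ)/def2-SVP in the gas phase.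

What remains is the standard state. With harmonic modes the result is a barrier of 31.5 kcal/mol in free energy (harmonic, 1 M) above the separated molecules at ωB97M-V/def2-TZVP//B3LYP-D3(BJ)/def2-SVP in the gas phase. With both changes made, the same saddle point carries a barrier of 31.9 kcal/mol in free energy (low modes after Grimme, 1 M) above the separated molecules at ωB97M-V/def2-TZVP//B3LYP-D3(BJ)/def2-SVP in the gas phase.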